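`C[c:5]1[n:2][n:7][cH:9][n:1][n:11]1.O=C[CH:4]=[CH2:10]`

Take the ring first and see what sits on its two carbon atoms. On the six-membered ring of the first partner, C5 carries a methyl group and C9 carries a hydrogen. Each of them stands between two ring nitrogen atoms: N2 and N11 beside C5, N7 and N1 beside C9. On the other partner, C4 bears the formyl group and C10 is a methylene end. Here is the step as drawn: `C[c:5]1[n:2][n:7][cH:9][n:1][n:11]1.O=C[CH:4]=[CH2:10]>>C[C@:5]12[N:2]=[N:7][C@H:9]([N:1]=[N:11]1)[CH2:10][C@H:4]2C=O`. As drawn, from left to right, this step is a Diels-Alder reaction of an azine with an alkene. Two new bonds must form, C5-C4 and C9-C10. C4-C10 drops to a single bond, and N2-N7 and N11-N1 each rise to a double bond.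

What should you make of that before any calculation? The forecaster judged both partners electron-poor, so the match should be weak and the barrier should be pushed up. The forecaster reasoned that the methyl group on C5 would make C5-C4 form reluctantly. It expected C9-C10 to meet less hindrance and to be better matched, so C9-C10 should change before C5-C4. The forecaster expected both bonds to form in a single event with one transition state and no intermediate. The forecaster pictured the partners standing fairly close at the crest, so the transition state should be central.

Now you can walk the path. Barriers are counted from the complex of the two partners; unless something else is named they are given in electronic energy, in the gas phase, at B3LYP-D3(BJ)/def2-SVP. The charges are IAO charges and the bond orders are of Wiberg's kind, in the IAO basis. Keep your eye on C5-C4 and C9-C10, the two bonds that have to form: at 1% of the stretch of the path in which the bonds change the electronic energy at B3LYP-D3(BJ)/def2-SVP in the gas phase is 5.7 kcal/mol above the complex of the two partners, with C5-C4 at 2.71 Å (bond order 0.04), C9-C10 at 2.57 Å (0.07).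

Where does the transition state lie? The transition state lies at 51% of the stretch of the path in which the bonds change. The blind forecast that the transition state would be central does not hold: judged by how far the bond changes have come, the transition state is early.

How high is that crest? You get a barrier of 18.7 kcal/mol in electronic energy above the complex of the two partners at ωB97M-V/def2-TZVP//B3LYP-D3(BJ)/def2-SVP in the gas phase. Beside it stands a barrier of 16.9 kcal/mol in electronic energy above the complex of the two partners at B3LYP-D3(BJ)/def2-SVP in the gas phase. The blind forecast of 24.0 kcal/mol for the barrier in electronic energy above the complex of the two partners at B3LYP-D3(BJ)/def2-SVP in the gas phase was 7.1 kcal/mol too high.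

Do C9-C10 and C5-C4 change together or one after the other? The blind forecast that C9-C10 would change before C5-C4 along the path has the numbers leaning its way: they put C9-C10 ahead, though not by enough on every measure for a firm call. Now the profile as a whole. The forecast that the path would run in one stage holds: the path has a single stage.

Go back to C5-C4 and C9-C10 once more: at 76% of the stretch of the path in which the bonds change the electronic energy at B3LYP-D3(BJ)/def2-SVP in the gas phase is 8.0 kcal/mol above the complex of the two partners, with C5-C4 at 2.04 Å (bond order 0.59), C9-C10 at 1.70 Å (0.80). The point at 76% of that stretch is not the path's end: its energy stands 18.6 kcal/mol above the minimum at the product end of the path. The calculation gives a -10.6 kcal/mol reaction energy in electronic energy between the minima at the two ends of the path at B3LYP-D3(BJ)/def2-SVP in the gas phase. For steps of this kind the more reliable ωB97M-V/def2-TZVP puts the reaction energy about 6 kcal/mol lower than B3LYP-D3(BJ)/def2-SVP does, which would make it about -17 kcal/mol for this step.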